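In `C[N-:1][N+:8]#[C:9]C(F)(F)F.CC(=O)N[CH:6]=[CH2:5]>>CC(=O)N[C@@H:6]1[C:9](C(F)(F)F)=[N:8][N:1](C)[CH2:5]1`, the bonds to be made are C9-C6 and N1-C5, and none has to be broken. The step drawn here, read from left to right, is a 1,3-dipolar cycloaddition of a nitrile imine to an alkene. In one reactant, `C[N-:1][N+:8]#[C:9]C(F)(F)F`, a chain runs from the methyl group on N1 through N8 to C9, which bears the trifluoromethyl group. N1 carries the formal negative charge, N8 carries the formal positive charge, and a triple bond joins N8 to C9. N1-N8 is drawn as a single bond on both sides of the arrow. The other reactant, `CC(=O)N[CH:6]=[CH2:5]`, is an acetamide whose nitrogen bears a vinyl group. C6 is the vinyl carbon joined to that nitrogen and holds one hydrogen; C5 is the terminal methylene carbon, joined to C6 by a double bond. C9 bonds to C6, and N1, the nitrogen with the methyl group, bonds to C5. At the saddle point, the reacting atoms N1, N8, C9, C6 and C5 form a ring of five atoms. C9-N8 drops from a triple to a double bond, and C6-C5 drops to a single bond. The product, `CC(=O)N[C@H:6]1[CH2:5][N:1](C)[N:8]=[C:9]1C(F)(F)F`, has a new five-membered ring of two adjacent nitrogens and three carbons, and it carries no formal charges. In this ring, C9 bears the trifluoromethyl group and is double-bonded to N8, N1 keeps its methyl group, and C5 is a methylene carbon. C6 bears the acetamide nitrogen and one hydrogen, and it is drawn as a stereocentre. Both barriers are electronic energies in the gas phase, counted from the separated molecules, on geometries from B3LYP-D3(BJ)/def2-SVP. This step's barrier is 3.0 kcal/mol at B3LYP-D3(BJ)/def2-SVP and 7.1 kcal/mol at B3LYP-D3(BJ)/def2-TZVP: it moves by +4.1 kcal/mol. The class's own record, 173 steps computed alike: a median move of +2.6 kcal/mol, eight of ten from +2.1 kcal/mol to +3.9 kcal/mol: this step lies over the upper end of that span. In eight of ten or more of these steps the class's median, added to the barrier at B3LYP-D3(BJ)/def2-SVP, gave the barrier at B3LYP-D3(BJ)/def2-TZVP to within 1.3 kcal/mol: on a next step of the class computed alike allow for that much. Tried on this step: 5.6 kcal/mol expected, 7.1 kcal/mol found at B3LYP-D3(BJ)/def2-TZVP: off by 1.5 kcal/mol, outside the allowance.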